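Before trusting any barrier, look at what is drawn. In `[H]/[C-:2]=[N+:3](\N)[C:1]1(C)NO1` the carbon C1 belongs to a three-membered ring, with a ring nitrogen and a ring oxygen as its neighbours there, and it also carries a methyl group. Its fourth bond goes to N3, which bears a formal positive charge and an amino group. N3 is doubly bonded to C2, a carbon with a formal negative charge and one hydrogen. The product is `C[C:1]1(/[CH:2]=[N:3]/N)NO1`. Here C1 keeps its ring and its methyl group but is attached to C2, while N3 stands at the other side of the carbon-nitrogen double bond, uncharged, still holding the amino group.

So the ring carbon moves from one atom to its neighbour. C1-N3 breaks, and C1-C2 forms. Both formal charges are gone in the product as drawn.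

What has to be known next? How high is the saddle point for this shift? What does each level say about that height, once the structures are fixed? And what separates the two minima in energy? A convention comes before any number: what follows is electronic energy at B3LYP-D3(BJ)/def2-SVP in the gas phase wherever nothing else is named, with each barrier counted from the minimum at the reactant end of the path.

For the height of the saddle point on its own surface, the optimisation yields a barrier in electronic energy above the minimum at the reactant end of the path at B3LYP-D3(BJ)/def2-SVP in the gas phase that comes to 48.3 kcal/mol. How much of that number belongs to the level? The calculation reports that keeping the structures of the saddle point and of the minima on both sides as B3LYP-D3(BJ)/def2-SVP gave them, the barrier in electronic energy above the minimum at the reactant end of the path in the gas phase is 48.3 kcal/mol at B3LYP-D3(BJ)/def2-SVP, 47.9 kcal/mol at B3LYP/def2-SVP, 48.6 kcal/mol at M06-2X/def2-TZVP and 48.5 kcal/mol at ωB97M-V/def2-TZVP.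

Now the two ends of the path. The geometry's own level has a reaction energy of -43.3 kcal/mol in electronic energy between the minima at the two ends of the path at B3LYP-D3(BJ)/def2-SVP in the gas phase. With the dispersion term left out there is a reaction energy of -44.3 kcal/mol in electronic energy between the minima at the two ends of the path at B3LYP/def2-SVP//B3LYP-D3(BJ)/def2-SVP in the gas phase. The next single points give a reaction energy of -41.6 kcal/mol in electronic energy between the minima at the two ends of the path at M06-2X/def2-TZVP//B3LYP-D3(BJ)/def2-SVP in the gas phase. The remaining set of single points leaves a reaction energy of -40.6 kcal/mol in electronic energy between the minima at the two ends of the path at ωB97M-V/def2-TZVP//B3LYP-D3(BJ)/def2-SVP in the gas phase.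

What remains is the size of each shift in the barrier against the level of the geometry, in the same order. To begin, going from B3LYP-D3(BJ)/def2-SVP to B3LYP/def2-SVP//B3LYP-D3(BJ)/def2-SVP, in electronic energy in the gas phase, moves the barrier, counted from the minimum at the reactant end of the path, by 0.3 kcal/mol, which counts as about the same. Next, going from B3LYP-D3(BJ)/def2-SVP to M06-2X/def2-TZVP//B3LYP-D3(BJ)/def2-SVP, in electronic energy in the gas phase, moves the barrier, counted from the minimum at the reactant end of the path, by 0.3 kcal/mol, which counts as about the same. Finally, going from B3LYP-D3(BJ)/def2-SVP to ωB97M-V/def2-TZVP//B3LYP-D3(BJ)/def2-SVP, in electronic energy in the gas phase, moves the barrier, counted from the minimum at the reactant end of the path, by 0.3 kcal/mol, which counts as about the same.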